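The step as drawn is `CC[CH2:4][NH2:9].N=[C:8]=[NH:7]>>[H]/[N:9]=[CH:4]/CC.[H]/N=[CH:8]/[NH2:7]`. The steps of one class all share one pattern of changing bonds between the same elements; in this step a carbon-hydrogen bond forms, a hydrogen-nitrogen bond forms, a carbon-hydrogen bond breaks, a hydrogen-nitrogen bond breaks, a carbon-nitrogen single bond becomes a double bond and a carbon-nitrogen double bond becomes a single bond; the members are steps that start from two molecules, taken from a public data set and computed anew. Of a structure only the changing bonds, and which of them have an atom in common, decide on membership; 9 non-hydrogen atoms is the largest member's size. Two bonds have to be made, C8-H4 and N7-H9, and two have to be broken, C4-H4 and N9-H9: H4 passes from C4 to C8, and H9 passes from N9 to N7. One molecule is propylamine, a three-carbon chain ending in an amino group. C4 is the carbon that carries the nitrogen; it bears an ethyl group, N9 and two hydrogens, one of them H4. N9 bears two hydrogens, one of them H9. The other molecule is the parent carbodiimide, a single carbon, C8, with a double bond to a nitrogen on each side and no hydrogen of its own. N7 is one of those two nitrogens and bears one hydrogen. C4-N9 rises to a double bond, and N7-C8 drops to a single bond. At the saddle point the reacting atoms C4, H4, C8, N7, H9 and N9 form a ring of six atoms. What comes out is an imine, with one hydrogen left on C4 and one on N9, and formamidine, in which N7 is now an amino nitrogen. Barriers from the separated molecules, in electronic energy, in the gas phase, on geometries optimised at B3LYP-D3(BJ)/def2-SVP. Between B3LYP-D3(BJ)/def2-SVP and ωB97M-V/def2-TZVP this step's barrier moves by +11.6 kcal/mol: from 31.8 kcal/mol to 43.4 kcal/mol. Its class, 33 steps computed alike, has a median of +10.6 kcal/mol for that change, with eight of ten from +10.0 kcal/mol to +12.0 kcal/mol: this step lies inside that span. For a next step of this class computed alike, add the class's median to its barrier at B3LYP-D3(BJ)/def2-SVP and allow 1.4 kcal/mol either way for the barrier at ωB97M-V/def2-TZVP: the sum lay that near in eight of ten or more of the steps counted. Left as it stands, this step's 31.8 kcal/mol at B3LYP-D3(BJ)/def2-SVP lies 11.6 kcal/mol from its barrier at ωB97M-V/def2-TZVP; adding the median gives 42.4 kcal/mol and leaves 1.0 kcal/mol: within the allowance. This step is one of the 33 steps counted.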